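Which bonds change in `[N-:8]=[N+:2]=[O:1].CC[CH:9]=[C:5](C)C>>CC[C@@H:9]1[N:8]=[N:2][O:1][C:5]1(C)C`, and what sits at the reacting atoms?

C5 of the alkene carries two methyl groups, and C9, its partner in the carbon-carbon double bond, carries an ethyl group and one hydrogen. In nitrous oxide N2 stands between N8 and O1, with the formal negative charge on N8 and the formal positive charge on N2. As drawn, from left to right, this step is a 1,3-dipolar cycloaddition of nitrous oxide to an alkene. O1-C5 forms at the carbon with the two methyl groups, and N8-C9 forms at the carbon with the ethyl group. C5-C9 drops to a single bond, and O1-N2 drops to a single bond. The formal charges on N8 and N2 are absent from the product, where C9 is a stereocentre drawn with one configuration. At the saddle point the reacting atoms form a ring of five atoms.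

Nothing was optimised in a solvent model: the gas-phase geometries are kept, and the energy in such a model is computed on them as they are; barriers are told in electronic energy, at B3LYP-D3(BJ)/def2-SVP; as its zero a barrier has the separated molecules. For this step the calculation gives a barrier of 21.6 kcal/mol in a conductor-like polarizable continuum model of acetonitrile and of 20.4 kcal/mol in the SMD (solvation model based on density) continuum model of acetonitrile; the shift with the change of model is -1.2 kcal/mol. Taking the 284 counted steps of the class together, the shifts centre on a median of -1.5 kcal/mol, with eight of ten inside -1.9 kcal/mol to -1.2 kcal/mol; this step is one of the counted; it lies at the upper edge of that span. With a further step of the class in view, the estimate of the barrier in the SMD model of acetonitrile is the value in the conductor-like model of acetonitrile less 1.5 kcal/mol; that estimate has a margin of 0.4 kcal/mol, the span's greatest distance from the median; such a margin leaves each model's own error aside. Worked through for this step, 21.6 kcal/mol less 1.5 kcal/mol equals 20.1 kcal/mol; computed in the SMD model of acetonitrile, the barrier is 20.4 kcal/mol; the gap, 0.3 kcal/mol, lies inside the margin; the barrier in the conductor-like model of acetonitrile, left as it is, lies 1.2 kcal/mol from the value computed in the SMD model of acetonitrile.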